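The one bond to be made in `C/[CH:9]=[CH:5]/[CH:8]=[CH:6]\[C:4](c1ccccn1)=[C:3]=[O:10]>>C[C@@H:9]1[CH:5]=[CH:8][CH:6]=[C:4](c2ccccn2)[C:3]1=[O:10]` is C3-C9, which joins the central ketene carbon to the methyl-bearing end of the chain, and the remaining changes are changes of bond order. The step drawn here, read from left to right, is a six-electron ring closure of a dienylketene to a cyclohexa-2,4-dienone. The reactant is an open chain. C9 carries a methyl group and a hydrogen and is double-bonded to C5, and C5 is singly bonded to C8. C8 is double-bonded to C6, and this double bond is drawn cis, with C5 and C4 on the same side. C6 is singly bonded to C4, which bears a pyridine ring, attached through the carbon next to the ring nitrogen, and is double-bonded to C3. C3 is double-bonded to O10. On ring closure, C3-C4, C5-C9 and C6-C8 each drop to a single bond, while C4-C6 and C8-C5 each rise to a double bond. The product has a new ring of six carbon atoms. In it, C9 is a stereocentre bearing the methyl group and one hydrogen, and C3 is a ring ketone carbon bearing O10. Counted from the reactant at its lowest located minimum: electronic energies, gas phase, geometries from B3LYP-D3(BJ)/def2-SVP throughout. From M06-2X/def2-TZVP to ωB97M-V/def2-TZVP this step's barrier goes from 12.7 kcal/mol to 12.4 kcal/mol: by -0.3 kcal/mol. Eight of ten of the 115 steps of its class computed alike show a move between -1.1 kcal/mol and -0.4 kcal/mol, with a median of -0.7 kcal/mol: this step lies over the upper end of that span. For a next step computed alike expect the barrier at ωB97M-V/def2-TZVP within 0.4 kcal/mol of its barrier at M06-2X/def2-TZVP plus the class's median: of the steps counted, eight of ten or more bear that out. Left as it stands, this step's 12.7 kcal/mol at M06-2X/def2-TZVP lies 0.3 kcal/mol from its barrier at ωB97M-V/def2-TZVP; the sum with the median, 12.0 kcal/mol, is 0.4 kcal/mol off, within the allowance; here the barrier at M06-2X/def2-TZVP taken as it is lies nearer than the sum; that allowance is the span's longer side from the median: a step can lie beyond the end nearer the median and within the allowance. This step is one of the 115 steps counted.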